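The 3-chlorophenyl member: `C[C:9](=O)[O:3]/[CH:5]=[CH:1]\[CH:4]=[N:8]\c1cccc(Cl)c1>>C[C:9](=O)[N:8](c1cccc(Cl)c1)/[CH:4]=[CH:1]\[CH:5]=[O:3]`

The 2-fluorophenyl member: `C[C:9](=O)[O:3]/[CH:5]=[CH:1]\[CH:4]=[N:8]\c1ccccc1F>>C[C:9](=O)[N:8](c1ccccc1F)/[CH:4]=[CH:1]\[CH:5]=[O:3]`

The two reactions shown share their class: either one, taken from left to right as drawn, is a 1,5-shift of an acyl group from oxygen to nitrogen.

Same in both members: the chain of O3, C5, C1, C4 and N8, plus the acetyl group with C9 as its carbonyl carbon, so one account of the bonds does for the two. Left-hand side, either member: the acetyl group is bonded through C9 to O3, and O3 is bonded to C5. C5 and C1 share a double bond, C1 and C4 a single bond, and C4 and N8 a double bond, with N8 as an imine nitrogen. Right-hand side, either member: N8 is an amide nitrogen with three carbon neighbours, and C5 with O3 forms an aldehyde end. The new bond on the right-hand side is N8-C9. The bond O3-C9 is gone. Along the chain, N8-C4 drops to a single bond, C4-C1 rises to a double bond, C1-C5 drops to a single bond, and C5-O3 rises to a double bond.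

The one changed group is the aryl ring on N8: 3-chlorophenyl in one member, 2-fluorophenyl in the other. On both sides it is bonded directly to N8, an atom whose bonds change. In the 2-fluorophenyl member the fluorine stands on the ring carbon next to the one bonded to N8. In the 3-chlorophenyl member one ring carbon lies between the chlorine-bearing carbon and that same carbon.

Reactants and products keep their gas-phase structures, and the solvent model is applied to these in a single-point calculation; both reaction energies are defined alike: the difference between the reactant and the product, each at its lowest located minimum, with the left-hand side subtracted; the four reaction energies are electronic energies, computed at B3LYP-D3(BJ)/def2-SVP; two reaction energies within 1.0 kcal/mol of each other are too close to call; otherwise the more negative one is named as the lower.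

The reaction energies in the gas phase are -1.5 kcal/mol (the 3-chlorophenyl member) and -5.7 kcal/mol (the 2-fluorophenyl member); the 2-fluorophenyl member's reaction energy is the lower of the two, by 4.2 kcal/mol.

In a conductor-like polarizable continuum model of toluene, -3.6 kcal/mol is computed as the reaction energy of the 3-chlorophenyl member, -7.2 kcal/mol as that of the 2-fluorophenyl member; the difference comes to 3.6 kcal/mol, and the lower value belongs to the 2-fluorophenyl member.

The difference, the 2-fluorophenyl member's reaction energy less the 3-chlorophenyl member's, is what a formal exchange would cost or give: the 2-fluorophenyl member's reaction forwards together with the 3-chlorophenyl member's backwards.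

The 3-chlorophenyl member's reaction energy shifts by -2.1 kcal/mol between the gas phase and the conductor-like model of toluene; the 2-fluorophenyl member's shifts by -1.5 kcal/mol: the difference goes from -4.2 kcal/mol to -3.6 kcal/mol, a change of 0.6 kcal/mol.

The count for this class covers 168 pairs built from 147 reactions: a reaction energy shifts by 1.0 kcal/mol in the median, a difference by 0.6 kcal/mol (sizes only); eight in ten differences change by 1.2 kcal/mol at most; 107 pairs can be ranked in the gas phase, and in the conductor-like model of toluene the ranking is unchanged in 95, reversed in none and lost, as too close, in 12; this pair was itself counted.

On a further pair from this class, take the difference as it stands in the gas phase and use that value in the conductor-like model of toluene: eight pairs out of ten stay within 1.2 kcal/mol; in 95 of the 107 ranked pairs the lower member stays the same; the 0.6 kcal/mol of a difference compares with 1.0 kcal/mol for a reaction energy on its own: larger, though not double; the counts compare one setting with the other and give no verdict on the continuum model.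

Carried over unchanged, this pair's difference would be off by 0.6 kcal/mol, within the 1.2 kcal/mol allowed; the ranking is the same both times: the 2-fluorophenyl member lies lower in the gas phase and in the conductor-like model of toluene.

How often such an estimate holds was counted on some computed cases of the class; for further cases it may hold less often.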